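Let us put on the board the ring of five atoms in which the bonds change, and write the whole step out so that we can pick those atoms from it: `COC(=O)[N:2]=[N+:3]=[N-:1].C[C:9](C1OCCO1)=[CH2:4]>>COC(=O)[N:2]1[N:3]=[N:1][C@:9](C)(C2OCCO2)[CH2:4]1`. As drawn, from left to right, this step is a 1,3-dipolar cycloaddition of an azide to an alkene.

Now we go round the ring. The azide on the left is `COC(=O)[N:2]=[N+:3]=[N-:1]`. Its three nitrogens form a chain: N2 carries the methoxycarbonyl group, N3 in the middle has the formal positive charge, and N1 at the tip has the formal negative charge. The alkene is `C[C:9](C1OCCO1)=[CH2:4]`. C4 is its methylene end. C9 is the other carbon of the double bond, and it carries a methyl group and a ring with two oxygens and three carbons.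

We draw two new lines on the board. N2-C4 forms on one side of the ring, and N1-C9 forms on the other. With those two lines the five atoms close into the ring of the drawn product, in which N3 sits between N2 and N1, and C4 is joined to C9. In that drawing C4-C9 drops to a single bond, and N2-N3 drops to a single bond. N2 keeps the methoxycarbonyl group. C9 then carries N1, C4, the methyl group and the ring with two oxygens.

We fix our terms now, so that we can speak of the path. The setting, unless another is named: electronic energy, B3LYP-D3(BJ)/def2-SVP, the gas phase, with a barrier measured from the complex of the two partners. Throughout, by bond order is meant the Wiberg bond order in the IAO basis.

We walk from the reactant end. The atoms to watch are N2 with C4 and N1 with C9. At 1% of the stretch of the path in which the bonds change, the electronic energy at B3LYP-D3(BJ)/def2-SVP in the gas phase is 14.1 kcal/mol above the complex of the two partners, with N2-C4 at 2.50 Å (bond order 0.06), N1-C9 at 2.69 Å (0.04).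

Where does the transition state lie? 44% of the stretch of the path in which the bonds change lies before the transition state.

We stay with N2-C4 and N1-C9 at that place on the path. At 44% of the stretch of the path in which the bonds change, the electronic energy at B3LYP-D3(BJ)/def2-SVP in the gas phase is 21.6 kcal/mol above the complex of the two partners, with N2-C4 at 2.17 Å (bond order 0.30), N1-C9 at 2.17 Å (0.32). The point at 44% of that stretch is not the path's end: its energy stands 44.6 kcal/mol above the minimum at the product end of the path. The step as drawn carries a reaction energy of -23.0 kcal/mol between the minima at the two ends of the path, in electronic energy at B3LYP-D3(BJ)/def2-SVP in the gas phase.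

How high is the barrier? The calculation finds a 21.6 kcal/mol barrier above the complex of the two partners, in electronic energy at B3LYP-D3(BJ)/def2-SVP in the gas phase, and beside it stands a 26.2 kcal/mol barrier above the complex of the two partners, in electronic energy at ωB97M-V/def2-TZVP//B3LYP-D3(BJ)/def2-SVP in the gas phase.

How far have the two forming bonds come at the transition state? At the transition state the two forming bonds stand, on average, at 33% of their change in bond order; under 40% counts as early and over 60% as late, so it is early; the per cent of the stretch measures something else, the place on the way. Along the path the bonds change in one stage.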